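Which bonds have to be made and broken in `C[N-:3][N+:2]#[C:5]C(F)(F)F.O=[N+]([O-])[CH:7]=[CH2:1]>>C[N:3]1[N:2]=[C:5](C(F)(F)F)[CH2:1][C@@H:7]1[N+](=O)[O-]`, and what sits at the atoms that carry them? As drawn, from left to right, this step is a 1,3-dipolar cycloaddition of a nitrile imine to an alkene. The bonds to be made are C5-C1 and N3-C7, each joining an atom of one molecule to an atom of the other. No pair of atoms bonded on the left comes apart on the right; what is given up lies within two multiple bonds. The triple bond C5-N2 drops to a double bond, and the double bond C1-C7 drops to a single bond. The left side holds two molecules. One is `C[N-:3][N+:2]#[C:5]C(F)(F)F`, a chain of three reacting atoms: N3 bears a methyl group and a formal negative charge, N2 a formal positive charge, and C5 a trifluoromethyl group. The other is nitroethene, `[CH2:1]=[CH:7][N+](=O)[O-]`: C7 bears the nitro group and one hydrogen, and C1 is a methylene end. The right side holds one molecule, `C[N:3]1[N:2]=[C:5](C(F)(F)F)[CH2:1][C@@H:7]1[N+](=O)[O-]`, a five-membered ring of N3, N2, C5, C1 and C7. Its N3 and N2 carry no formal charge, and the formal charges that remain stand in the nitro group. C7 is drawn as a stereocentre with one configuration. A reaction energy here is the product side's energy less the reactant side's, taken between the separate, relaxed molecules of the two sides; in this class two molecules become one; everything here is at B3LYP-D3(BJ)/def2-SVP in the gas phase, the geometries and harmonic frequencies too. A correction of +4.6 kcal/mol leads from this step's reaction energy of -72.1 kcal/mol in electronic energy to -67.5 kcal/mol with zero-point energy. Joining two molecules into one turns part of their free motion into vibrations; each vibration holds zero-point energy even at absolute zero, and the product side carries more of that energy. Over 22,029 computed steps of every class in which two molecules become one (up to 28 non-hydrogen atoms), the median of the corrections is +4.5 kcal/mol and four in five fall between +3.4 kcal/mol and +5.6 kcal/mol; for a step whose class is not counted, that gives: electronic reaction energy plus 4.5 kcal/mol, margin 1.1 kcal/mol. That margin comes from the classes counted, most of them cycloadditions, and holds less often outside them. Narrowed to this class (324 counted steps) the median correction is +5.7 kcal/mol and four in five fall between +4.5 kcal/mol and +6.3 kcal/mol; this step's own correction lies inside that range. The reaction energy with zero-point energy of a further step of this class is estimated by its electronic reaction energy plus 5.7 kcal/mol, the margin being 1.2 kcal/mol, as far as that range reaches from the median; it is the correction's spread that the margin measures: how accurate the reaction energy is at this level is another matter. Here the rule by the count of molecules yields -67.6 kcal/mol and the calculation -67.5 kcal/mol: a gap of 0.1 kcal/mol, inside that rule's margin of 1.1 kcal/mol. The class's rule yields -72.1 kcal/mol plus 5.7 kcal/mol, that is -66.4 kcal/mol, and leaves 1.1 kcal/mol to the computed -67.5 kcal/mol: inside the class's margin of 1.2 kcal/mol; of the two the rule by the count of molecules lands nearer.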